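Which bonds have to be made and broken in `[CH3:9][OH:5].COC[N:8]=[CH2:1]>>[CH2:9]=[O:5].COC[NH:8][CH3:1]`? H9-C1 and H5-N8 form; H9-C9 and O5-H5 break.

What are the two molecules that meet? `[CH3:9][OH:5]` is methanol: C9 holds three hydrogens, H9 among them, and its oxygen O5 holds H5. `[CH2:1]=[N:8]COC` is an imine: C1 is a methylene end, double-bonded to N8, and N8 carries the methoxymethyl group.

The step drawn here, read from left to right, is an uncatalysed transfer of two hydrogens from an alcohol to an imine.

Where does each hydrogen go? H9 goes from C9 to C1. H5 goes from O5 to N8. The carbon and the oxygen of methanol each give up one hydrogen, and the carbon and the nitrogen of the imine each take one up.

What becomes of the bonds between those pairs of atoms? C9-O5 rises to a double bond, and C1-N8 drops to a single bond. Only hydrogens pass between the two molecules: no bond joins a heavy atom of one to a heavy atom of the other, on either side of the arrow.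

What comes out? `[CH2:9]=[O:5]` is formaldehyde, with two hydrogens left on C9 and a double bond to O5, which now holds no hydrogen. `[CH3:1][NH:8]COC` is an amine: C1 has become a methyl group on N8, with the former H9 as its third hydrogen, and N8 carries the former H5 and the methoxymethyl group.

What stands at the reacting atoms beyond these hydrogens? On the alcohol side, nothing: C9 bears only hydrogens and O5, and O5 bears only C9 and H5. On the imine side, C1 likewise bears only hydrogens and N8. The one substituent stands on N8. Its methylene carbon is bonded to N8 and to an ether oxygen, and that oxygen ends in a methyl group. This group is the same on both sides of the arrow, and none of its bonds is among those that change. All four species are neutral and open-chain as drawn.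

Counted from the complex of the two partners, the energies are electronic, at B3LYP-D3(BJ)/def2-SVP in the gas phase; how far a bond has come is measured by the share made of its change in Wiberg bond order from end to end of the path. 30.0 kcal/mol is the barrier, -0.3 kcal/mol the reaction energy. The saddle point in numbers: H9-C1 1.53 Å (bond order 0.33), H5-N8 1.16 Å (bond order 0.57), H9-C9 1.27 Å (bond order 0.61) and O5-H5 1.32 Å (bond order 0.32).

At the saddle point the four forming and breaking bonds have come 48% of their way on the mean; its class, 92 steps computed alike, has a median of 51%, with eight of ten from 49% to 56%: this step lies at the lower edge of that span, within a point of its end. Halved at the median of their reaction energies, +4.0 kcal/mol, these steps show a median of 50% at the saddle points of the half with the lower reaction energies and of 54% in the other half: in this class the bonds have come less far at the saddle points of the steps with the lower reaction energies; this step is of the half with the lower reaction energies. Its class beside two others computed alike, in the order of their median reaction energies; each gives that median and the median of how far the bonds have come at the saddle points: 66 steps of the kind a 1,3-dipolar cycloaddition of a nitrile oxide to a nitrile: -52.6 kcal/mol, 21%; 498 steps of the kind a 1,3-dipolar cycloaddition of a sulfine (a thiocarbonyl oxide) to an alkene: -32.0 kcal/mol, 37%; this step's own class, 92 steps: +4.0 kcal/mol, 51%. Within 5 points of the median of this step's class: there lie eight of ten or more of its steps, and so much a next step of the class has to allow for; less far the lower that next step's reaction energy. At the more reliable ωB97M-V/def2-TZVP the median reaction energy for the 1,3-dipolar cycloaddition of a sulfine to an alkene would be about -28 kcal/mol in place of -32.0 kcal/mol.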